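Look at which groups sit on or next to the reacting atoms in this reaction: `C[C:5](=O)[CH2:6]/[C:9](C)=[CH:3]/C>>C[C:5](=O)[C@@H:3](C)[C:9](C)=[CH2:6]`. The steps classed with this one are steps that start from one molecule, taken from two public data sets and computed anew; they share one pattern of bonds with it: a carbon-carbon bond forms, a carbon-carbon bond breaks, a carbon-carbon single bond becomes a double bond and a carbon-carbon double bond becomes a single bond. Of a structure only the changing bonds, and which of them have an atom in common, decide on membership; 10 non-hydrogen atoms is the largest member's size. What is the reactant? It is a ketone with a carbon-carbon double bond one carbon away from the carbonyl carbon. What do you find at C5? It is that carbonyl carbon, bearing the oxygen and a methyl group, and it is bonded to C6. C6 is a methylene carbon standing between C5 and C9. C9 carries a methyl group and is double-bonded to C3, and C3 carries one hydrogen and a methyl group. Which bonds change? C5-C3 forms and C6-C5 breaks. C6-C9 rises to a double bond and C9-C3 drops to a single bond. At the saddle point the reacting atoms C3, C5, C6 and C9 form a ring of four atoms. And what is new in the product? C3 now bears the acetyl group as well as its hydrogen and methyl group, which makes it a stereocentre, drawn in one configuration, and C6 is now a methylene end on C9. The two barriers told here count from the minimum at the reactant end of the path; in this class one molecule passes through the saddle point; all at B3LYP-D3(BJ)/def2-SVP in the gas phase, the geometries and harmonic frequencies too. The zero-point energy is the vibrational energy left at absolute zero; the saddle point's share less the starting point's is added to the electronic barrier. This step has an electronic barrier of 63.0 kcal/mol; with zero-point energy it stands at 61.4 kcal/mol: a correction of -1.6 kcal/mol. Four in five of 812 counted steps of the class show a correction from -3.5 kcal/mol to -1.4 kcal/mol, median -2.6 kcal/mol; this step's correction lies inside that range. To estimate a further step of this class, take 2.6 kcal/mol off its electronic barrier and expect to be within 1.2 kcal/mol, as for at least four in five counted steps. 63.0 kcal/mol less 2.6 kcal/mol leaves 60.4 kcal/mol; computed: 61.4 kcal/mol; the gap, 1.0 kcal/mol, lies inside the margin.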